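The ring of atoms in which the bonds change draws on both molecules of this reaction: `CO[B:6](OC)[CH2:5][CH:8]=[CH2:4].FC[CH:1]=[O:3]>>CO[B:6](OC)[O:3][C@@H:1](CF)[CH2:4][CH:8]=[CH2:5]`. As drawn, from left to right, this step is an allylboration of an aldehyde. The left-hand molecule, `[CH2:4]=[CH:8][CH2:5][B:6](OC)OC`, is a neutral boron compound: B6 carries two methoxy groups and a three-carbon allyl chain, bound through the methylene carbon C5. Along that chain, C5 is joined by a single bond to the methine carbon C8, and C8 is joined by a double bond to the terminal methylene carbon C4. The other molecule, `[O:3]=[CH:1]CF`, is fluoroacetaldehyde. Its carbonyl carbon C1 holds a double bond to O3, one hydrogen and a fluoromethyl group. The fluorine therefore stands on the carbon next to C1, and no atom of the ring carries it directly.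

At the saddle point six atoms make up the ring, in the sequence C1, O3, B6, C5, C8, C4 and back to C1, and its shape is a chair. Each of the six links of that ring is a bond that changes. Two bonds form. C4-C1 is a new carbon-carbon bond, joining the terminal methylene carbon of the chain to the carbonyl carbon. B6-O3 is a new bond between boron and the carbonyl oxygen. One bond breaks: C5-B6, the link through which the chain was attached to boron. The remaining three links change in order. C8-C5 rises to a double bond and C4-C8 drops to a single bond, so the double bond of the chain moves by one position. O3-C1 drops to a single bond, so the carbonyl group is gone.

The right-hand side, `[CH2:5]=[CH:8][CH2:4][C@H:1](CF)[O:3][B:6](OC)OC`, shows the result. B6 keeps both methoxy groups and now has O3 as its third oxygen, with no carbon left on it. C1 bears a hydrogen, the fluoromethyl group, O3 and C4, four different groups, and it is drawn as a stereocentre of one configuration. The chain now hangs from C1 through C4, a methylene carbon between C1 and C8, and C5 has become the terminal methylene carbon of the double bond.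

Counted from the complex of the two partners, the energies are electronic, at B3LYP-D3(BJ)/def2-SVP in the gas phase; how far a bond has come is measured by the share made of its change in Wiberg bond order from end to end of the path. The step has a barrier of 9.4 kcal/mol and a reaction energy of -37.2 kcal/mol. The saddle point in numbers: C4-C1 2.35 Å (bond order 0.24), B6-O3 1.67 Å (bond order 0.56) and C5-B6 1.69 Å (bond order 0.75). At the saddle point the three forming and breaking bonds have come 31% of their way on the mean; its class, 67 steps computed alike, has a median of 38%, with eight of ten from 29% to 45%: this step lies inside that span. Halved at the median of their reaction energies, -36.4 kcal/mol, these steps show a median of 34% at the saddle points of the more downhill half and of 43% in the other half: in this class the bonds have come less far at the saddle points of the more downhill steps; this step is of the more downhill half. Three classes computed alike, in the order of their median reaction energies, each with that median and with the median of how far the bonds have come at its saddle points: this step's own class, 67 steps: -36.4 kcal/mol, 38%; 162 steps of the kind a [3,3]-sigmatropic rearrangement of an allylic cyanate or thiocyanate to an isocyanate or isothiocyanate: -29.8 kcal/mol, 38%; 382 steps of the kind an azide-tetrazole ring closure: +0.9 kcal/mol, 36%. At the more reliable ωB97M-V/def2-TZVP the median reaction energy for the azide-tetrazole ring closure would be about -5 kcal/mol in place of +0.9 kcal/mol, so over half of the steps counted for it are downhill, not uphill.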